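Which bonds must be made and broken between the labelled atoms in `CC(C)C[C:5](C)(C)[C:8](=O)[N:3]=[N+:2]=[N-:9]>>CC(C)C[C:5](C)(C)[N:3]=[C:8]=O.[N:2]#[N:9]`, and what does each molecule on the two sides carry at those atoms?

As drawn, from left to right, this step is a Curtius rearrangement.

C5-N3 forms, and C5-C8 and N3-N2 break, all three in the same step. On the left stands one molecule, the acyl azide `CC(C)C[C:5](C)(C)[C:8](=O)[N:3]=[N+:2]=[N-:9]`. Its carbonyl carbon C8 carries a double-bonded oxygen and has two single bonds, one to C5 and one to N3. C5 carries two methyl groups and an isobutyl group beside C8. The azide group is the chain of N3, N2 and N9, with a formal positive charge on N2 and a formal negative charge on N9. On the right stand two neutral molecules. One is the isocyanate `CC(C)C[C:5](C)(C)[N:3]=[C:8]=O`, in which C5 is bonded to N3 and N3 to C8. C8-N3 rises to a double bond, and C8 carries two double bonds, the other to its oxygen. The other molecule is dinitrogen `[N:2]#[N:9]`, made of N2 and N9 alone, a pair drawn with a double bond in the azide group and with a triple bond here.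

The two levels differ in how the energy is computed, not in the structures: the geometries are those of B3LYP-D3(BJ)/def2-SVP; the energies are electronic, in the gas phase; a reaction energy is the difference between the separate, relaxed molecules of the two sides.

The reaction energy of this step is -48.8 kcal/mol at B3LYP/def2-SVP, -44.9 kcal/mol at B3LYP-D3(BJ)/def2-SVP: a shift of +3.9 kcal/mol.

In this class, with 224 steps counted, shifts run from +2.4 kcal/mol to +3.8 kcal/mol in eight cases of ten, with a median of +3.2 kcal/mol; among those counted, this step lies over that span.

Given a further step of the class, add 3.2 kcal/mol to the value at B3LYP/def2-SVP, and the result estimates that step's reaction energy at B3LYP-D3(BJ)/def2-SVP, give or take 0.8 kcal/mol, as far as that span reaches from the median; the margin is on the shift between the two levels alone, not on how accurate either level is.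

For this step the rule yields -48.8 kcal/mol plus 3.2 kcal/mol, that is -45.6 kcal/mol; the value computed at B3LYP-D3(BJ)/def2-SVP is -44.9 kcal/mol, 0.7 kcal/mol away, inside the margin; since the margin is the span's longer side, a step beyond the end nearer the median can still lie inside it. B3LYP-D3(BJ)/def2-SVP puts this step's reaction energy too high: on the same geometries ωB97M-V/def2-TZVP gives -54.3 kcal/mol.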